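`CC(C)[N:8]=[N+:5]=[N-:7].FC(F)(F)C[C:6]#[CH:1]>>CC(C)[n:8]1[n:5][n:7][cH:1][c:6]1CC(F)(F)F`

`CC(C)[N:8]=[N+:5]=[N-:7].c1coc(C[C:6]#[CH:1])n1>>CC(C)[n:8]1[n:5][n:7][cH:1][c:6]1Cc1ncco1`

One class holds both reactions shown: taken from left to right as drawn, either one is a 1,3-dipolar cycloaddition of an azide to an alkyne.

Both the trifluoromethyl member and the oxazol-2-yl member have the same azide on the left-hand side: an isopropyl group on N8, the chain N8, N5, N7, a positive formal charge on N5 and a negative one on N7. Its partner in each reaction is a terminal alkyne with the triple bond C6-C1, a hydrogen on C1 and a methylene carbon on C6. The right-hand side of each reaction is one molecule, with a ring of five atoms in the order N8, N5, N7, C1, C6. Two bonds are new there: N8-C6 and N7-C1, each joining an end of the azide chain to an end of the alkyne. No bond between two atoms is gone, both formal charges are absent, and N5-N7 and C6-C1 are drawn as bonds of the ring. The one group that is changed stands on the methylene carbon: in the trifluoromethyl member it is a carbon bearing three fluorines, and in the oxazol-2-yl member a second ring of five atoms, attached through the carbon between its oxygen and its nitrogen. On each side the methylene carbon stands between that group and C6.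

A reaction energy is, for both members, the difference between the separate, relaxed molecules of the two sides, left-hand side subtracted from right-hand side; reaction energies are ranked with their signs, the more negative being the lower, and not ranked at 1.0 kcal/mol or less apart; the four numbers rest on the structures optimised at B3LYP-D3(BJ)/def2-SVP, on which the harmonic frequencies are computed at the same level; what is compared throughout is the reaction energy at B3LYP-D3(BJ)/def2-SVP in the gas phase; in the free energies the temperature is 298.15 K and each molecule is an ideal gas at 1 atm; where two molecules become one, the free motion of two is traded for vibration in one, and the entropy so lost puts the reaction energy in free energy above the electronic one.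

Taken in electronic energy, the reaction energy is -76.7 kcal/mol in the trifluoromethyl member's case and -78.1 kcal/mol in the oxazol-2-yl member's: a difference of 1.4 kcal/mol, and the oxazol-2-yl member lies lower.

The trifluoromethyl member has a reaction energy of -57.7 kcal/mol in free energy, the oxazol-2-yl member one of -58.8 kcal/mol: a difference of 1.1 kcal/mol, and the oxazol-2-yl member lies lower.

Subtracting the trifluoromethyl member's reaction energy from the oxazol-2-yl member's gives the energy of a formal exchange: the oxazol-2-yl member's reaction forwards, the trifluoromethyl member's backwards.

The trifluoromethyl member's reaction energy shifts by +19.0 kcal/mol between electronic energy and free energy; the oxazol-2-yl member's shifts by +19.3 kcal/mol: the difference goes from -1.4 kcal/mol to -1.1 kcal/mol, a change of 0.3 kcal/mol.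

Within the class (420 counted pairs from 327 reactions), 0.4 kcal/mol is the median size of a difference's change, 18.2 kcal/mol that of a reaction energy's shift; in eight pairs out of ten the change is 0.8 kcal/mol or less; for the 264 pairs that can be ranked in electronic energy, the ranking in free energy is the same in 225, reversed in none and too close to call in 39; that count includes this pair.

Looking ahead to the next pair of this class, take the difference in free energy to be its value in electronic energy: within 0.8 kcal/mol of that value eight times out of ten; in 225 of the 264 ranked pairs the lower member stays the same; one reaction energy alone shifts by 18.2 kcal/mol in the median, at least double the 0.4 kcal/mol of a difference; the 0.8 kcal/mol reflects how the differences scatter, not how accurate the harmonic treatment is.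

Carried over unchanged, this pair's difference would be off by 0.3 kcal/mol, within the 0.8 kcal/mol allowed; in electronic energy as in free energy, the lower reaction energy belongs to the oxazol-2-yl member.

How often such an estimate holds was counted on some computed cases of the class; for further cases it may hold less often.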